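The cyanomethyl member: `C[N+:6](=[CH2:9])[CH2-:3].N#CC[C:4]#[CH:7]>>C[N:6]1[CH2:9][CH:7]=[C:4](CC#N)[CH2:3]1`. The 2-fluorophenyl member: `C[N+:6](=[CH2:9])[CH2-:3].Fc1ccccc1[C:4]#[CH:7]>>C[N:6]1[CH2:9][CH:7]=[C:4](c2ccccc2F)[CH2:3]1`. One class holds both reactions shown: taken from left to right as drawn, either one is a 1,3-dipolar cycloaddition of an azomethine ylide to an alkyne.

Same in both members: the left-hand side is the azomethine ylide plus a terminal alkyne. In the ylide, N6 carries a methyl group and the formal plus charge, is double-bonded to the methylene carbon C9, and is single-bonded to C3, the methylene carbon with the formal minus charge. In the alkyne, C7 is the end carbon with its hydrogen, triple-bonded to C4. The right-hand side is one uncharged molecule with a five-membered ring: N6, C9, C7, C4, C3. New on that side are C9-C7 and C3-C4; these two bonds form in both members. C9-N6 drops to a single bond, C7-C4 drops to a double bond, and the formal charges on N6 and C3 are gone. The changed group is the one on C4. In the cyanomethyl member it is a methylene carbon bearing a cyano group; in the 2-fluorophenyl member it is a benzene ring with fluorine on the ring carbon next to the one bonded to C4. On both sides of each reaction the group sits directly on C4, an atom whose bonds change: on the alkyne carbon at the left, on a carbon of the ring double bond at the right.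

The reaction energies compared are electronic ones, for the gas phase; two reaction energies within 1.0 kcal/mol of each other are too close to call; otherwise the more negative one is named as the lower; one definition serves both members: right-hand side less left-hand side, taken between the separate, relaxed molecules of the two sides; at neither level is a structure relaxed again: reactants and products stand as optimised at B3LYP-D3(BJ)/def2-SVP. The reaction energies at B3LYP-D3(BJ)/def2-SVP are -89.4 kcal/mol (the cyanomethyl member) and -87.3 kcal/mol (the 2-fluorophenyl member); the difference comes to 2.1 kcal/mol, and the lower value belongs to the cyanomethyl member. At ωB97M-V/def2-TZVP the cyanomethyl member shows a reaction energy of -90.6 kcal/mol, the 2-fluorophenyl member one of -88.3 kcal/mol: a difference of 2.3 kcal/mol, and the cyanomethyl member lies lower. The difference, the 2-fluorophenyl member's reaction energy less the cyanomethyl member's, is itself a reaction energy: that of a formal exchange, the 2-fluorophenyl member's reaction run forwards and the cyanomethyl member's run backwards. As the level changes, the cyanomethyl member's reaction energy shifts by -1.2 kcal/mol, the 2-fluorophenyl member's by -1.0 kcal/mol; the difference between the two changes by 0.2 kcal/mol, from +2.1 kcal/mol to +2.3 kcal/mol. For this class the count runs over 545 pairs, which draw on 374 reactions: the median sizes are 3.6 kcal/mol for the shift of a reaction energy and 0.8 kcal/mol for the change of a difference; in eight pairs out of ten the change stays at 1.9 kcal/mol or less; a lower member is named at B3LYP-D3(BJ)/def2-SVP in 468 pairs; at ωB97M-V/def2-TZVP that member stays lower in 447, gives way in none, and the call is too close in 21; this pair is part of that count. If a further pair from the class is to be judged, estimate the difference at ωB97M-V/def2-TZVP by the one at B3LYP-D3(BJ)/def2-SVP; eight times out of ten the two lie within 1.9 kcal/mol; the ranking is kept in 447 of 468 ranked pairs; for a single reaction energy the median shift is 3.6 kcal/mol, two times the difference's 0.8 kcal/mol or more; the 1.9 kcal/mol reflects how the differences scatter, not how accurate either level is. For this pair the rule is off by 0.2 kcal/mol, a miss within the 1.9 kcal/mol that covers eight pairs in ten; and the cyanomethyl member keeps the lower reaction energy from B3LYP-D3(BJ)/def2-SVP to ωB97M-V/def2-TZVP.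

How often such an estimate holds was counted on some computed cases of the class; for further cases it may hold less often.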